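In `Br[C:9]([CH:8]=[CH2:2])=[CH2:7].CCC/[CH:3]=[N:4]/C>>CCC[C@@H:3]1[CH2:2][CH:8]=[C:9](Br)[CH2:7][N:4]1C` the bonds to be made are C2-C3 and C7-N4. C2 is the methylene end of the vinyl group of `[CH2:2]=[CH:8][C:9](=[CH2:7])Br`, and C7 is the methylene end that stands on C9, the carbon that carries the bromine. C3 and N4 are the two ends of the carbon-nitrogen double bond of `CCC/[CH:3]=[N:4]/C`. The drawing changes other bonds as well: C3-N4 drops to a single bond, and so do C2-C8 and C9-C7, while C8-C9 rises to a double bond. The bromine stays on C9, the propyl group on C3 and the methyl group on N4. In `CCC[C@@H:3]1[CH2:2][CH:8]=[C:9](Br)[CH2:7][N:4]1C` the atoms C3, C2, C8, C9, C7 and N4 make up a ring of six.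

As drawn, from left to right, this step is a hetero-Diels-Alder reaction of a diene with a heterodienophile.

What does the saddle point between the two sides look like? It was optimised at B3LYP-D3(BJ)/def2-SVP in gas phase, as were the minima on both sides, and in it the reacting atoms form a ring of six atoms, endo with the propyl group as the reference. Every other level named from here on is a single point on those geometries.

How high is the barrier at the level of the geometries, and what is the energy of the reaction? What follows is electronic energy at B3LYP-D3(BJ)/def2-SVP in the gas phase, with each barrier counted from the separated molecules, wherever nothing else is named. The calculation finds a barrier that comes to 20.2 kcal/mol in electronic energy above the separated molecules at B3LYP-D3(BJ)/def2-SVP in the gas phase. Between the two sides stands a -34.5 kcal/mol reaction energy in electronic energy between the separate, relaxed molecules of the two sides at B3LYP-D3(BJ)/def2-SVP in the gas phase.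

What part does the dispersion term play in that barrier? At B3LYP-D3(BJ)/def2-SVP, in electronic energy, the D3(BJ) dispersion term lowers the barrier, counted from the separated molecules, by 10.0 kcal/mol. The next single point is B3LYP/def2-SVP, which carries no such term on the same basis set. For this saddle point it yields a barrier that comes to 30.2 kcal/mol in electronic energy above the separated molecules at B3LYP/def2-SVP//B3LYP-D3(BJ)/def2-SVP in the gas phase. The same single points hold a -24.6 kcal/mol reaction energy in electronic energy between the separate, relaxed molecules of the two sides at B3LYP/def2-SVP//B3LYP-D3(BJ)/def2-SVP in the gas phase.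

What comes with a different basis set, at B3LYP/6-31G(d)? This single point yields a barrier that comes to 29.6 kcal/mol in electronic energy above the separated molecules at B3LYP/6-31G(d)//B3LYP-D3(BJ)/def2-SVP in the gas phase. For the two sides it holds a -24.0 kcal/mol reaction energy in electronic energy between the separate, relaxed molecules of the two sides at B3LYP/6-31G(d)//B3LYP-D3(BJ)/def2-SVP in the gas phase. In electronic energy in the gas phase, the change from B3LYP-D3(BJ)/def2-SVP to B3LYP/6-31G(d)//B3LYP-D3(BJ)/def2-SVP raises the barrier, counted from the separated molecules, by 9.4 kcal/mol.

What happens when the name of the method changes as well, at M06-2X/def2-TZVP? The saddle point then stands at a barrier that comes to 25.4 kcal/mol in electronic energy above the separated molecules at M06-2X/def2-TZVP//B3LYP-D3(BJ)/def2-SVP in the gas phase. The two sides are separated by a -33.8 kcal/mol reaction energy in electronic energy between the separate, relaxed molecules of the two sides at M06-2X/def2-TZVP//B3LYP-D3(BJ)/def2-SVP in the gas phase. In electronic energy in the gas phase, the change from B3LYP-D3(BJ)/def2-SVP to M06-2X/def2-TZVP//B3LYP-D3(BJ)/def2-SVP raises the barrier, counted from the separated molecules, by 5.2 kcal/mol.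

One level remains, PBE0-D3(BJ)/def2-TZVP, and it carries a dispersion term of its own. What does it give? The single point on the saddle point yields a barrier that comes to 20.6 kcal/mol in electronic energy above the separated molecules at PBE0-D3(BJ)/def2-TZVP//B3LYP-D3(BJ)/def2-SVP in the gas phase. For the two sides it holds a -37.5 kcal/mol reaction energy in electronic energy between the separate, relaxed molecules of the two sides at PBE0-D3(BJ)/def2-TZVP//B3LYP-D3(BJ)/def2-SVP in the gas phase. In electronic energy in the gas phase, the change from B3LYP-D3(BJ)/def2-SVP to PBE0-D3(BJ)/def2-TZVP//B3LYP-D3(BJ)/def2-SVP moves the barrier, counted from the separated molecules, by 0.4 kcal/mol: the two values count as about the same.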